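Ethyl sits on one end of the three-atom partner and methyl on the other, while methoxy sits on one alkyne carbon and a hydrogen on the other: all of that can be read off `CC[C:9]#[N+:6][N-:7]C.CO[C:1]#[CH:8]>>CC[c:9]1[n:6][n:7](C)[cH:8][c:1]1OC` as drawn. The step drawn here, read from left to right, is a 1,3-dipolar cycloaddition of a nitrile imine to an alkyne.

In `CC[C:9]#[N+:6][N-:7]C` the atoms C9, N6 and N7 form a chain. C9 carries the ethyl group through its methylene end and has a triple bond to N6. N6 bears the formal positive charge and has only its two chain neighbours. N7 bears the formal negative charge and carries a methyl group. In `CO[C:1]#[CH:8]` the triple bond joins C1 and C8. C1 carries a methoxy group through its oxygen, and C8 carries the terminal hydrogen.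

Two bonds form, each joining one molecule to the other: C9-C1 and N7-C8. The pairing as drawn puts the ethyl-bearing carbon on the methoxy-bearing carbon, and the methyl-bearing nitrogen on the carbon with the hydrogen. C9-N6 is drawn as a triple bond on the left and as a ring bond on the right, and the same goes for C1-C8. Every atom of both molecules ends up in the product.

The product `CC[c:9]1[n:6][n:7](C)[cH:8][c:1]1OC` has one new five-membered ring, made of three carbons and two adjacent nitrogens, and it is drawn neutral at every atom. In that ring C9 keeps the ethyl group, C1 the methoxy group, C8 its hydrogen and N7 its methyl group, while N6 stands as the bare ring nitrogen.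

The geometries come from B3LYP-D3(BJ)/def2-SVP; the barriers, electronic energies in the gas phase, count from the separated molecules. From B3LYP-D3(BJ)/def2-SVP to ωB97M-V/def2-TZVP this step's barrier goes from 3.7 kcal/mol to 6.8 kcal/mol: by +3.1 kcal/mol. For that change the class's median is +3.5 kcal/mol over 103 steps computed alike; eight of ten lie between +2.6 kcal/mol and +4.8 kcal/mol; this step lies inside that span. In eight of ten or more of these steps the class's median, added to the barrier at B3LYP-D3(BJ)/def2-SVP, gave the barrier at ωB97M-V/def2-TZVP to within 1.3 kcal/mol: on a next step of the class computed alike allow for that much. Tried on this step: 7.2 kcal/mol expected, 6.8 kcal/mol found at ωB97M-V/def2-TZVP: off by 0.4 kcal/mol, inside the allowance.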